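`CC(C)(C)[CH:3]=[N+:5]=[N-:8].[CH:9]#[CH:1]`

Reading the drawing: a tert-butyl group and one hydrogen sit on C3, the carbon end of the diazo unit, N8 is its bare terminal nitrogen, and C9 and C1 of ethyne each bear one hydrogen and nothing else: `CC(C)(C)[CH:3]=[N+:5]=[N-:8].[CH:9]#[CH:1]>>CC(C)(C)[C@@H:3]1[N:5]=[N:8][CH:1]=[CH:9]1`. The step drawn here, read from left to right, is a 1,3-dipolar cycloaddition of a diazo compound to an alkyne. On the left, the diazo unit runs C3, N5, N8, with a positive formal charge on N5 and a negative one on N8, and C9 and C1 share a triple bond. Two bonds form: C3-C9 and N8-C1. C3-N5 drops to a single bond, and C9-C1 drops to a double bond. The product is a neutral five-membered ring with no formal charges. C3 ends as a stereocentre, holding its hydrogen, the tert-butyl group, N5 and C9. A barrier is counted from the separated molecules; the barriers told here are electronic energies, all at B3LYP-D3(BJ)/def2-SVP; every structure stays as optimised in the gas phase; a solvent model changes the energy alone. This step's barrier stands at 9.8 kcal/mol in the gas phase and at 10.6 kcal/mol in a conductor-like polarizable continuum model of toluene, a shift of +0.8 kcal/mol with the change of medium. Across the 739 steps counted in this class, a median shift of +1.0 kcal/mol is found, and a span of +0.1 kcal/mol to +1.7 kcal/mol for eight of ten; this step, itself counted, lies within that span. As for a further step of this class, the barrier in the conductor-like model of toluene is estimated as the one in the gas phase plus 1.0 kcal/mol; that estimate has a margin of 0.9 kcal/mol, the span's greatest distance from the median; no error of a continuum model is in that margin, only the spread of the shift; with 0.9 kcal/mol of margin on 1.0 kcal/mol, eight cases of ten share the sign of the shift, while its size runs from +0.1 kcal/mol to +1.7 kcal/mol: which way is settled, how far is not. Carried out on this step, the rule gives 9.8 kcal/mol plus 1.0 kcal/mol, that is 10.8 kcal/mol; the barrier computed in the conductor-like model of toluene is 10.6 kcal/mol; the gap, 0.2 kcal/mol, lies inside the margin; with nothing added the gap would be 0.8 kcal/mol.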